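Four bonds have to be made or broken in `O=C(C(F)(F)F)[C:8]1=[CH:13][CH2:11][CH2:12][CH:1]=[CH:2]1.C[C:6]#[C:3]C>>O=C(C(F)(F)F)[c:8]1[cH:13][cH:11][cH:12][cH:1][cH:2]1.C/[CH:6]=[CH:3]\C`: H11-C6 and H12-C3 are new on the product side, and H11-C11 and C12-H12 are gone.

As drawn, from left to right, this step is a transfer of two hydrogens from a cyclohexadiene to an alkyne, drawn as one step.

The cyclic reactant has a ring of six carbons. Its two drawn double bonds are C8-C13 and C1-C2, and C8 and C2 are ring neighbours, which makes the two double bonds a conjugated pair. C8 carries a trifluoroacetyl group, attached through the ketone carbon, and has no hydrogen. C11 and C12 are neighbouring ring methylene carbons, with C11 joined to C13 and C12 joined to C1. Each holds two hydrogens, and one of each pair is transferred: H11 on C11, H12 on C12. The partner is butyne, an open chain of four carbons: C6 and C3 are joined by a triple bond, each bears one methyl group, and neither has a hydrogen.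

On the right, H11 passes from C11 to C6, and H12 passes from C12 to C3. The open-chain product is a butene: C6-C3 is a double bond, and C6 and C3 each carry one methyl group and one hydrogen, with the two methyl groups cis across that bond. The ring product is a benzene ring with the trifluoroacetyl group on C8 and one hydrogen on each of C11 and C12. C11-C12, C11-C13 and C12-C1, drawn single on the left, gain double-bond character in that ring, and C8-C13 and C1-C2, drawn double on the left, are bonds of the same benzene ring.

The geometries come from B3LYP-D3(BJ)/def2-SVP and stay the same at both levels; by reaction energy is meant the difference between the separate, relaxed molecules of the two sides; the energies are electronic, in the gas phase. The reaction energy of this step is -46.4 kcal/mol at B3LYP-D3(BJ)/def2-SVP, -45.1 kcal/mol at B3LYP-D3(BJ)/def2-TZVP: the reaction energy shifts by +1.3 kcal/mol. In this class, with 46 steps counted, the same change of level shifts the reaction energy by +0.9 kcal/mol in the median, by +0.6 kcal/mol to +1.4 kcal/mol in eight of ten; this step is among those counted and lies inside that span. With a further step of this class in hand, add 0.9 kcal/mol to its reaction energy at B3LYP-D3(BJ)/def2-SVP to estimate the one at B3LYP-D3(BJ)/def2-TZVP, usually to within 0.5 kcal/mol (how far that span reaches from its median); the margin is on the shift between the two levels alone, not on how accurate either level is; in this class the margin exceeds half of the median shift (0.5 kcal/mol against 0.9 kcal/mol): eight of ten counted steps shift the same way, by anything from +0.6 kcal/mol to +1.4 kcal/mol, so the rule gives the direction rather than the size. Applied to this step, the rule turns -46.4 kcal/mol into -45.5 kcal/mol (plus 0.9 kcal/mol); at B3LYP-D3(BJ)/def2-TZVP the calculation gives -45.1 kcal/mol, a gap of 0.4 kcal/mol, inside the margin; taken over unchanged, the value at B3LYP-D3(BJ)/def2-SVP would lie 1.3 kcal/mol from the one at B3LYP-D3(BJ)/def2-TZVP.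

How often such an estimate holds was counted on some computed cases of the class; for further cases it may hold less often.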